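Let us put the step on the board and read it slowly: `[C@@]1(C(N(C[CH:5]=[CH2:8])c2c1cc(Cl)cc2)=O)(O)CC(=O)c1occc1.C1CCC([C:3]#[N+:7][O-:1])CC1>>C([C@@]1(O)C(=O)N(C[C@@H:5]2[O:1][N:7]=[C:3](C3CCCCC3)[CH2:8]2)c2c1cc(cc2)Cl)C(c1occc1)=O`. Seeing these structures, the forecaster thought of one concerted step with no intermediate. In kind, the step is a cycloaddition of a nitrile oxide to a terminal alkene.

Now the drawing itself. The substrate carries an allyl group on its lactam nitrogen, and C5 and C8 are the two carbons of its double bond, with C8 the terminal methylene. The cyclohexyl nitrile oxide brings C3, N7 and O1, with the cyclohexyl ring on C3. Two bonds form, C8-C3 and C5-O1, while C8-C5 drops to a single bond and C3-N7 drops from a triple to a double bond. In the product the lactam nitrogen carries a methylene group, and that group bears a five-membered ring with one nitrogen and one oxygen in it. The furyl ketone, the chlorinated benzene ring and the tertiary alcohol are bonded to none of the reacting atoms.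

The forecaster judged the alkene to be unactivated. It reasoned that the allylic lactam nitrogen was mildly withdrawing and not conjugated with the double bond. The forecaster thought the furyl ketone, the chlorinated ring and the tertiary alcohol too remote to act on the reacting atoms directly. It argued that these groups would mainly stabilise the partners before reaction, and that part of this gain should be lost when the dipole reorients. The forecaster concluded that the barrier should be somewhat higher than for a bare alkene. The forecaster expected a reactive dipole and a strongly exothermic ring closure to give an early transition state with long forming bonds. It reasoned that the dipole would have to bend at C3 and at N7, and that this bending would be the main cost of the barrier. The forecaster assumed the carbon-carbon bond would run ahead of the other, because C3 and C8 should overlap well. It expected O1 to approach the more substituted C5 more slowly, which would leave the carbon-oxygen bond the longer of the two.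

Now to the calculation. The neural network potential OrbMol v2 gave energies and coordinates. The potential stands in for ωB97M-V/def2-TZVPD. A small network trained on similar steps at the potential's target DFT level corrected geometries and energies alike. On this board, numbers mean gas-phase electronic energy, counted from the partners' complex.

How high is the climb for this pair? The calculation shows a barrier of 18.1 kcal/mol, and the blind guess of 15.0 kcal/mol for the barrier came out 3.1 kcal/mol too low. Next on the board goes a -43.1 kcal/mol reaction energy between the two end minima. The barrier counts from a single conformer and arrangement of the partners, and a lower one may exist.

We turn to the bonds. Wiberg bond orders and charges are from GFN2-xTB. The transition state shows C8-C3 with a bond order of 0.29 at the saddle point and C5-O1 with a bond order of 0.21. Beside these we write C8-C5 with a bond order of 1.67, C3-N7 with a bond order of 2.10 and N7-O1 with a bond order of 1.36.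

How long are the two forming bonds? For reference we note a C8-C3 distance of 1.51 Å in the path's last minimum and C5-O1 measuring 1.44 Å at the end of the path. Next comes C8-C3 measuring 2.13 Å in the transition state, and the forecast of 2.22 Å for C8-C3 proved 0.09 Å too long. The carbon-oxygen bond gives C5-O1 measuring 2.27 Å in the transition state. The guess of 2.38 Å for C5-O1 lay 0.11 Å too long.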